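Structures come first. Here is the step: `c1ccc([N+:4](=[CH2:9])[O-:5])cc1.O=C[CH:1]=[CH2:8]>>O=C[C@@H:1]1[CH2:9][N:4](c2ccccc2)[O:5][CH2:8]1`.

I read the left side. N4 carries a phenyl ring and a positive formal charge. O5 is bonded to N4 and carries the negative formal charge. C9 is a methylene end, double-bonded to N4. That gives me three atoms in a row: C9, N4 and O5.

Now the other molecule. C1 carries the formyl group. C8 is the methylene end of the double bond C1-C8. C1 and C8 are neighbours, so the three-atom row adds across that double bond.

The step drawn here, read from left to right, is a 1,3-dipolar cycloaddition of a nitrone to an alkene.

Now the bonds. I settle the pairing from the product: C9 goes to C1, and O5 goes to C8. C9-C1 forms. O5-C8 forms. That makes two new bonds. C9-N4 drops to a single bond. C1-C8 drops to a single bond.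

I check the right side. The ring holds C1, C9, N4, O5 and C8, five atoms. The phenyl ring stays on N4. The formyl group stays on C1. The formal charges are gone. C1 is a stereocentre as drawn.

The transition state I follow is exo, with the formyl group s-trans to the double bond C1-C8, and its reacting atoms form a ring of five atoms.

That is everything the drawing gives me. I go to the calculation now, and I fix my terms. Unless the sentence names something else, read every energy as electronic energy at B3LYP-D3(BJ)/def2-SVP in the gas phase and every barrier as measured from the complex of the two partners. Bond orders are Wiberg bond orders in the IAO basis.

I take the path from the reactant end. I look at C9 and C1, then at O5 and C8. 2% into the stretch of the path in which the bonds change, the electronic energy at B3LYP-D3(BJ)/def2-SVP in the gas phase stands at 1.1 kcal/mol above the complex of the two partners; C9-C1 is 2.86 Å long (bond order 0.05), O5-C8 is 2.52 Å long (0.09).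

Where does the transition state lie? 51% of the stretch of the path in which the bonds change lies before the transition state.

I return to the same four atoms, C9 with C1 and O5 with C8. 50% into the stretch of the path in which the bonds change, the electronic energy at B3LYP-D3(BJ)/def2-SVP in the gas phase stands at 7.7 kcal/mol above the complex of the two partners; C9-C1 is 2.28 Å long (bond order 0.31), O5-C8 is 2.03 Å long (0.39). At 50% of that stretch the path is not yet at its end: the energy there lies 32.6 kcal/mol above the minimum at the product end of the path. The step carries a reaction energy that comes to -24.9 kcal/mol between the minima at the two ends of the path, in electronic energy at B3LYP-D3(BJ)/def2-SVP in the gas phase.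

How high is the climb? The calculation gives a barrier of 7.7 kcal/mol above the complex of the two partners, in electronic energy at B3LYP-D3(BJ)/def2-SVP in the gas phase. Beside it stands a barrier of 10.5 kcal/mol above the complex of the two partners, in electronic energy at ωB97M-V/def2-TZVP//B3LYP-D3(BJ)/def2-SVP in the gas phase.

Is this transition state early or late? At the transition state the two forming bonds stand, on average, at 37% of their change in bond order; under 40% counts as early and over 60% as late, so it is early; the per cent of the stretch measures something else, the place on the way.

The path runs in one stage.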